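Same atoms and same bonds on both sides of this step: nothing forms or breaks, and start and end are drawn alike. Here is the molecule: `c1(c[nH]c2ccccc12)-c1c([c:3]([c:4]([c:1](c1OC)[OH:2])-[c:9]1[cH:5][nH]c2[c:6]1[cH:10]ccc2)[O:7]C)C/C=C(/CO)C` The moving part is C4-C9, the bond joining the fully substituted benzene ring to the five-membered ring of the indole. What happens here is the passage of two joined aromatic rings through one plane. Around C4-C9, C3 bears a methoxy group, C1 bears a hydroxy group, C6 belongs to a fused ring and C5 bears a hydrogen. Energies and structures are those of OrbMol v2, which is a neural network potential.

The forecaster began by reading the indole side as offering only H5 and the peri hydrogen H10, against oxygens on both flanks of C4. For the start it pictured the rings well twisted but short of perpendicular, with conjugation pulling them some way toward flat and the hydroxyl hydrogen perhaps leaning to the indole face. In the flat form it had O7 passing H5 and O2 passing H10, and it judged the latter contact the tighter, as the splayed outer angles of the five-membered ring left the C5 side roomy. It reasoned that the hydroxyl hydrogen could turn toward the neighbouring methoxy group, leaving only oxygen lone pairs facing the indole hydrogens, contacts it took as soft and perhaps faintly attractive at H5, which the adjacent ring nitrogen polarised. The methoxy methyl on C3, held out of the ring plane by the side chain, was not thought to interfere directly, but the neighbouring substituents were seen to buttress both oxygens, forcing the ring bonds to splay and the central bond to stretch a little. All this added up, in its view, to a moderate barrier, above that of a simple case with both flanks substituted.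

Now for the calculation. Values are gas-phase electronic energy, counted from the starting minimum. The step runs over a barrier of 10.9 kcal/mol. The barrier rests on a single initial conformer. The end lies at 0.7 kcal/mol against the start, which counts as level. Going through the plane brings C3 past C5 and C1 past C6. The passage with C3 facing C6 was not computed.

The geometry comes next. The twist of one ring against the other goes from about 45° in the first minimum to 3° in the transition state and to about 55° in the second minimum. The forecast of 65° for the twist at the start was about 20° too wide. The dihedral angle C3-C4-C9-C6 is 173° at the saddle. At the transition state, where C3 meets C5, O7···H5 is down to 2.06 Å, and at the transition state, where C1 meets C6, O2···H10 is down to 2.01 Å. C4-C9 goes from 1.47 Å in the first minimum to 1.49 Å in the transition structure and to 1.47 Å in the second minimum. In the first minimum the angle C1-C4-C9 is 121°, at the transition state 124°, in the second minimum 121°. The potential stands in for ωB97M-V with def2-TZVPD. Last, the scorecard on the energy: the guess for the barrier, 11.0 kcal/mol, ended up 0.1 kcal/mol too high.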